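What lay before the forecaster was a pair of drawn structures, the bonds that change between them, and the method to be used. No energy, no distance and no bond order was given.

What do the structures say? The reactant `CCN[C:6]1(C)[NH:3][NH:8]1` is a three-membered ring made of C6, N3 and N8. C6 also bears a methyl group and an ethylamino group, and each ring nitrogen carries one hydrogen. In the product `[H]/[N:3]=[NH+:8]\[C-:6](C)NCC` the ring is open: C6-N3 breaks, and the chain that remains is drawn with a negative formal charge on C6 and a positive one on N8. One bond breaks and none forms.

How high would the climb be? The forecaster reasoned that the small ring should make the stretching of the bond cheaper. It reasoned that the lone pair of the amino nitrogen would support the open dipole and so take something off the cost. The forecaster thought that the barrier would still have to pay for a whole bond and for charges created in the absence of any medium.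

Where along the way would the saddle point lie? The forecaster judged that the open, charge-separated form should lie above the neutral ring. From this it expected a transition state that would have travelled toward the product, and the breaking bond was expected to be long there.

Now to the geometry. The optimised ring starts with a C6-N3 distance of 1.46 Å at the reactant end of the path, and the saddle point shows a C6-N3 distance of 2.17 Å at the transition state. For this length, the forecast of 2.15 Å for C6-N3 is 0.02 Å shorter than the calculated value and counts as a hit.

How much bonding is left at that distance? In what comes next, the bond orders are of Wiberg's kind, in the IAO basis and the charges are IAO charges, at B3LYP-D3(BJ)/def2-SVP. The ring of three reacting atoms has a bond order of 0.37 for C6-N3 at the transition state, beside a bond order of 1.25 for C6-N8 and a bond order of 1.03 for N3-N8. On the scale of its own change, C6-N3 stands at 98% of its change in bond order. The course is simple too: along the path the bonds change in one stage. As to the place of the saddle point on the path, the blind forecast that the transition state would be late holds: the saddle point is late.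

What happens to the charges on the two atoms that part? N3 goes from a charge of -0.36 e on N3 at the reactant end of the path to a charge of -0.60 e on N3 at the transition state. For the carbon the computed values are a charge of 0.31 e on C6 at the reactant end of the path and a charge of 0.28 e on C6 at the transition state.

The energies remain. A word on convention: energies are given in electronic energy at ωB97M-V/def2-TZVP//B3LYP-D3(BJ)/def2-SVP in the gas phase, unless something else is named, and a barrier is counted from the minimum at the reactant end of the path. Opening the ring comes with a reaction energy of 10.1 kcal/mol in electronic energy between the minima at the two ends of the path at ωB97M-V/def2-TZVP//B3LYP-D3(BJ)/def2-SVP in the gas phase. To reach the saddle point the molecule has to pass a barrier in electronic energy above the minimum at the reactant end of the path at ωB97M-V/def2-TZVP//B3LYP-D3(BJ)/def2-SVP in the gas phase that comes to 39.0 kcal/mol. The blind forecast of 30.0 kcal/mol for the barrier in electronic energy above the minimum at the reactant end of the path at ωB97M-V/def2-TZVP//B3LYP-D3(BJ)/def2-SVP in the gas phase lies 9.0 kcal/mol under the calculated value.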